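`CC/[CH:3]=[CH:4]/[CH:1]=[CH2:5].N#C[C:6]#[CH:2]>>CC[C@@H:3]1[CH:4]=[CH:1][CH2:5][CH:2]=[C:6]1C#N`

`F/[CH:3]=[CH:4]/[CH:1]=[CH2:5].N#C[C:6]#[CH:2]>>N#C[C:6]1=[CH:2][CH2:5][CH:1]=[CH:4][C@H:3]1F`

As drawn, from left to right, either reaction is a Diels-Alder reaction with an alkyne as the dienophile.

In the ethyl member and the fluoro member alike, the partner of the diene is the same alkyne: C2 carries a hydrogen, C6 carries the cyano group, and C2-C6 is the triple bond. The diene has the same four-carbon chain in both, with double bonds C5-C1 and C4-C3 joined by the single bond C1-C4, and C5 is an unsubstituted methylene end. Two bonds form, C5-C2 and C3-C6, and they close a ring of six carbon atoms. No bond breaks. C5-C1 and C4-C3 drop to single bonds, C1-C4 rises to a double bond, and C2-C6 drops to a double bond. The one group that is changed sits on C3: an ethyl group in the ethyl member, a fluorine atom in the fluoro member. C3 is a terminus of the diene: this group stands directly on an atom that gains a bond. Each product is a cyclohexadiene with ring double bonds C1-C4 and C2-C6, separated by the methylene carbon C5 on one side and by C3 on the other. The cyano group stays on C6, and the ethyl group or the fluorine atom stays on C3, now a saturated ring carbon next to C6.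

For either member a barrier is the height above the separated molecules; gaps of 1.0 kcal/mol or less are left uncalled; both levels use one set of geometries, optimised at B3LYP-D3(BJ)/def2-SVP; the kind of energy and the medium stay the same throughout: electronic energy, in the gas phase. The barriers at M06-2X/def2-TZVP are 17.6 kcal/mol for the ethyl member and 18.9 kcal/mol for the fluoro member; the gap is 1.3 kcal/mol, and the lower barrier is the ethyl member's. For the ethyl member the barrier at ωB97M-V/def2-TZVP is 18.4 kcal/mol, for the fluoro member it is 19.7 kcal/mol: the two lie 1.3 kcal/mol apart, and the ethyl member has the lower barrier. With the change of level the ethyl member's barrier moves by +0.8 kcal/mol and the fluoro member's by +0.8 kcal/mol; the gap, the fluoro member's barrier less the ethyl member's, stays at +1.3 kcal/mol: unchanged to the tenth. Among 248 counted pairs that 278 reactions of the class form, a gap moves by 0.2 kcal/mol in the median where a barrier moves by 0.4 kcal/mol (sizes alone), and by 0.4 kcal/mol or less in eight pairs of ten; where the gap is called at M06-2X/def2-TZVP, in 150 pairs, the order holds at ωB97M-V/def2-TZVP in 142, turns in none and is too close to call in 8; the class's count takes in this pair too. As for a further pair of this class, carry the gap over from M06-2X/def2-TZVP to ωB97M-V/def2-TZVP unchanged and allow 0.4 kcal/mol, which covers eight cases of ten; against a gap's 0.2 kcal/mol, a barrier's own median move is 0.4 kcal/mol: twice as much or more; the 0.4 kcal/mol comes from the spread of the gaps' moves and says nothing of the error of either level. Here the gap moves by 0.0 kcal/mol, which is within the allowance of 0.4 kcal/mol; the ethyl member has the lower barrier at M06-2X/def2-TZVP and at ωB97M-V/def2-TZVP alike: the order holds.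

How often such an estimate holds was counted on some computed cases of the class; for further cases it may hold less often.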